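`FC(F)(F)[C:7]1=[CH:6][C@H:3](c2ncco2)[O:9]1>>FC(F)(F)[C:7](/[CH:6]=[CH:3]/c1ncco1)=[O:9]`

`FC(F)(F)[C:7]1=[CH:6][C@@H:3](C2CC2)[O:9]1>>FC(F)(F)[C:7](/[CH:6]=[CH:3]/C1CC1)=[O:9]`

The two reactions shown share their class: either one, taken from left to right as drawn, is a four-electron ring opening of a 2H-oxete.

The single change between the two reactions is the group on C3: the oxazol-2-yl member carries an oxazol-2-yl group there, and the cyclopropyl member a cyclopropyl group. The first of these is a five-membered ring holding one nitrogen and one oxygen, joined through the carbon between them; the second is a three-membered ring of carbons. On the left-hand side, each member has a four-membered ring of three carbons and one oxygen. Around that ring the atoms run O9, C7, C6, C3; C7 bears the trifluoromethyl group and is double-bonded to C6, and C3 bears the changed group and one hydrogen. On the right-hand side, each member is an open chain, a trifluoromethyl ketone with O9 as the carbonyl oxygen on C7. In both members, O9-C3 breaks, O9-C7 rises to a double bond, C6-C3 rises to a double bond, and C7-C6 drops to a single bond. The changed group stands directly on C3 on both sides, an atom whose bonds change. On the right-hand side, C3 is the end of the chain, with C6 between it and C7.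

The reaction energies compared are electronic ones, from the single level B3LYP-D3(BJ)/def2-SVP; in the solvent model no structure is relaxed again: reactants and products stand as optimised in the gas phase; reaction energies are ranked with their signs, the more negative being the lower, and not ranked at 1.0 kcal/mol or less apart; right-hand side less left-hand side, taken between the reactant and the product, each at its lowest located minimum: that is either member's reaction energy.

Taken in the gas phase, the reaction energy is -35.0 kcal/mol in the oxazol-2-yl member's case and -30.8 kcal/mol in the cyclopropyl member's, so that the oxazol-2-yl member lies 4.2 kcal/mol lower.

In a conductor-like polarizable continuum model of acetonitrile, -35.6 kcal/mol is computed as the reaction energy of the oxazol-2-yl member, -32.1 kcal/mol as that of the cyclopropyl member, so that the oxazol-2-yl member lies 3.5 kcal/mol lower.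

Subtracting the oxazol-2-yl member's reaction energy from the cyclopropyl member's gives the energy of a formal exchange: the cyclopropyl member's reaction forwards, the oxazol-2-yl member's backwards.

The shifts from the gas phase to the conductor-like model of acetonitrile are -0.6 kcal/mol (the oxazol-2-yl member) and -1.3 kcal/mol (the cyclopropyl member); that takes the difference from +4.2 kcal/mol to +3.5 kcal/mol: a change of 0.7 kcal/mol.

For this class the count runs over 368 pairs, which draw on 264 reactions: by size, reaction energies shift by 1.0 kcal/mol in the median and differences change by 0.6 kcal/mol; eight in ten differences change by no more than 1.1 kcal/mol; 303 pairs can be ranked in the gas phase, and in the conductor-like model of acetonitrile the ranking is unchanged in 289, reversed in none and lost, as too close, in 14; this pair was itself counted.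

Looking ahead to the next pair of this class, take the difference in the conductor-like model of acetonitrile to be its value in the gas phase: within 1.1 kcal/mol of that value eight times out of ten; the ranking is kept in 289 of 303 ranked pairs; single reaction energies are shifted more, but less than twice as much: 1.0 kcal/mol against 0.6 kcal/mol in the median; the accuracy of the continuum model is not what these counts test.

For this pair the rule is off by 0.7 kcal/mol, a miss within the 1.1 kcal/mol that covers eight pairs in ten; in the gas phase as in the conductor-like model of acetonitrile, the lower reaction energy belongs to the oxazol-2-yl member.

How often such an estimate holds was counted on some computed cases of the class; for further cases it may hold less often.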